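Which bonds have to be made and broken in `C/[N:1]=[CH:5]/[CH:9]=[C:2](/C)[O:7][C:4](C)=O>>C[N:1](/[CH:5]=[CH:9]\[C:2](C)=[O:7])[C:4](C)=O`? You need two changes: N1-C4 forms and O7-C4 breaks. As drawn, from left to right, this step is a 1,5-shift of an acyl group from oxygen to nitrogen. What do you have on the left? Follow the chain N1, C5, C9, C2, O7. N1 carries a methyl group and is double-bonded to C5. C5 and C9 bear one hydrogen each, and C9 is double-bonded to C2. C2 carries a methyl group and O7, and O7 is tied to C4, the carbonyl carbon of an acetyl group. And on the right? N1 now has three single bonds, to its methyl group, to C5 and to C4, and C4 has N1 beside its carbonyl oxygen, which makes an amide unit. O7 is a ketone oxygen on C2, with no further partner. What happens along the chain between those two ends? N1-C5 drops to a single bond, C5-C9 rises to a double bond, C9-C2 drops to a single bond, and C2-O7 rises to a double bond. You can see that C5 and C9 now link the amide nitrogen N1 to the ketone carbon C2. Reaction energies are differences between the reactant and the product, each at its lowest located minimum; the energies are electronic, in the gas phase; only the level of the energy changes: the geometries are those of B3LYP-D3(BJ)/def2-SVP. This step's reaction energy reads -9.5 kcal/mol at B3LYP-D3(BJ)/def2-SVP and -7.1 kcal/mol at ωB97M-V/def2-TZVP: the reaction energy shifts by +2.4 kcal/mol. Within the class, over 156 counted steps, the shift has a median of +2.6 kcal/mol, eight of ten from +0.7 kcal/mol to +3.4 kcal/mol; among those counted, this step lies inside that span. With a further step of this class in hand, add 2.6 kcal/mol to the value at B3LYP-D3(BJ)/def2-SVP, and the result estimates its reaction energy at ωB97M-V/def2-TZVP; the margin is 1.9 kcal/mol (how far the span above reaches from its median); that margin is on the change of level alone. For this step the rule yields -9.5 kcal/mol plus 2.6 kcal/mol, that is -6.9 kcal/mol; the calculation at ωB97M-V/def2-TZVP has -7.1 kcal/mol, a gap of 0.2 kcal/mol, inside the margin.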